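`O=c1o[cH:5][cH:4][cH:2][cH:3]1.Cc1ccc([CH:1]=[CH2:9])cc1>>Cc1ccc([C@H:1]2[C@@H:3]3C(=O)O[C@@H:5]([CH:4]=[CH:2]3)[CH2:9]2)cc1`

`O=c1o[cH:5][cH:4][cH:2][cH:3]1.O=[N+]([O-])[CH:1]=[CH2:9]>>O=C1O[C@H:5]2[CH:4]=[CH:2][C@@H:3]1[C@H:1]([N+](=O)[O-])[CH2:9]2`

The two reactions drawn here belong to one class: read from left to right, each is a Diels-Alder reaction of a 2-pyrone with an alkene.

The single change between the two structures is the group on C1: a 4-methylphenyl ring in the 4-methylphenyl member, a nitro group in the nitro member. Everything else in the drawing is common to both. The pyrone is a six-membered ring of five carbons and one oxygen, with a carbonyl group on the ring carbon next to that oxygen. Going round from the carbonyl carbon: ring oxygen, C5, C4, C2, C3, then back to the carbonyl carbon. Its diene part runs from C5 through C4 and C2 to C3, drawn with double bonds at C4-C5 and C3-C2. The alkene has its double bond at C1-C9. C9 is a methylene end; C1 carries one hydrogen and the varied group. Note for later: the 4-methylphenyl group is attached through a benzene ring carbon, with the methyl group para to that carbon, and the nitro group through its nitrogen.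

Two bonds form: C3-C1 and C5-C9. No bond breaks. C4-C5, C3-C2 and C1-C9 each drop to a single bond, and C2-C4 rises to a double bond. The varied group therefore sits directly on a reacting atom, at one end of the new bond C3-C1, and next to C9. Each product is a bridged bicyclic lactone: C3 and C5 are the bridgeheads, joined by C2 and C4, by C1 and C9, and by the carbonyl carbon with the ring oxygen. The varied group stays on C1.

The geometries come from B3LYP-D3(BJ)/def2-SVP for both levels; electronic energy and the gas phase hold for every barrier here; the zero of both barriers is the separated molecules; a gap is called only where it is larger than 1.0 kcal/mol.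

The barriers at M06-2X/def2-TZVP are 17.7 kcal/mol for the 4-methylphenyl member and 15.5 kcal/mol for the nitro member, a gap of 2.2 kcal/mol with the nitro member as the lower.

At ωB97M-V/def2-TZVP one finds a barrier of 18.0 kcal/mol for the 4-methylphenyl member and of 16.3 kcal/mol for the nitro member, a gap of 1.7 kcal/mol with the nitro member as the lower.

The change from M06-2X/def2-TZVP to ωB97M-V/def2-TZVP moves the 4-methylphenyl member's barrier by +0.3 kcal/mol and the nitro member's by +0.8 kcal/mol; the gap between the two, counted as the nitro member's barrier less the 4-methylphenyl member's, changes from -2.2 kcal/mol to -1.7 kcal/mol, by 0.5 kcal/mol.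

Over 178 counted pairs, made of 125 reactions of this class, barriers move by 0.3 kcal/mol in the median, gaps by 0.2 kcal/mol, each taken without its sign; in eight of ten pairs the gap moves by 0.4 kcal/mol at most; the order that is called at M06-2X/def2-TZVP, in 123 pairs, stands at ωB97M-V/def2-TZVP in 121, is turned round in none and is too close to call in 2; the count holds this pair too.

With a further pair of the class in view, what the gap is at M06-2X/def2-TZVP serves as the estimate at ωB97M-V/def2-TZVP, and 0.4 kcal/mol is what eight of ten keep within; against a gap's 0.2 kcal/mol, a barrier's own median move is 0.3 kcal/mol: more, but not twice as much; the 0.4 kcal/mol comes from the spread of the gaps' moves and holds nothing of the error of either level.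

This pair's gap moves by 0.5 kcal/mol, beyond the 0.4 kcal/mol that eight of ten keep; the order of the two holds, with the nitro member the lower at M06-2X/def2-TZVP as at ωB97M-V/def2-TZVP.

How often such an estimate holds was counted on some computed cases of the class; for further cases it may hold less often.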